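`C/[CH:2]=[C:3](\N)[CH:1](C)[OH:4]`

Start with the groups as drawn: C3 carries an amino group and is double-bonded to C2, C2 carries a methyl group and a hydrogen, and C1, joined to C3 by a single bond, carries a methyl group, a hydrogen and the hydroxyl oxygen O4. The step as drawn is `C/[CH:2]=[C:3](\N)[CH:1](C)[OH:4]>>C[CH:2]([OH:4])/[C:3](N)=[CH:1]\C`. What changes in this step is this: a carbon-oxygen bond forms, a carbon-oxygen bond breaks, a carbon-carbon single bond becomes a double bond and a carbon-carbon double bond becomes a single bond; the class of this step holds steps that start from one molecule, taken from two public data sets and computed anew, that share one pattern of such changes with it. The sorting looks at the changing bonds and at which of them share an atom, at nothing beyond in the molecule; the members hold up to 10 non-hydrogen atoms.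

The reactant is an open chain of five carbons with no ring, and the amino group sits on its middle carbon, C3. Across the C3-C2 double bond, the amino group and the methyl group on C2 are drawn on the same side. In this step C2-O4 forms and C1-O4 breaks. C3-C2 drops to a single bond, and C1-C3 rises to a double bond. At the saddle point the reacting atoms C1, C3, C2 and O4 form a ring of four atoms. In the product the hydroxyl group stands on C2, and the new double bond C1-C3 has the amino group and the methyl group on C1 on opposite sides. Read as plain structures, reactant and product have the same chain with the same groups in the same order, and they differ in the geometry drawn at the double bond.

The geometries come from B3LYP-D3(BJ)/def2-SVP; the barriers, electronic energies in the gas phase, count from the minimum at the reactant end of the path. This step's barrier reads 73.4 kcal/mol at B3LYP/def2-SVP and 72.5 kcal/mol at B3LYP-D3(BJ)/def2-SVP, a move by -0.9 kcal/mol. In its class, 302 steps computed alike, the same change comes to -0.4 kcal/mol in the median and to between -1.1 kcal/mol and +0.2 kcal/mol in eight of ten: this step lies inside that span. In the median the class hardly moves, by -0.4 kcal/mol: what matters is the allowance; take the barrier at B3LYP/def2-SVP of a next step computed alike and add the median of its class; the barrier at B3LYP-D3(BJ)/def2-SVP should lie within 0.7 kcal/mol of that: eight of ten or more of the counted steps lay inside. Taken as it is, this step's barrier at B3LYP/def2-SVP misses the one at B3LYP-D3(BJ)/def2-SVP by 0.9 kcal/mol; once the median is added the distance is 0.5 kcal/mol (the sum: 73.0 kcal/mol): within the allowance. This step is one of the 302 steps counted.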